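Notes to self, reaction as drawn: `C(=O)(OCC)c1c(NC2CCOCC2)c2cnn(c2[n:4]c1)C(C)C.C=C[CH2:9][Br:5]>>C1C(CCOC1)Nc1c(C(=O)OCC)c[n+:4]([CH2:9]C=C)c2c1cnn2C(C)C.[Br-:5]`. The substrate is a ring of six atoms fused to a ring of five. N4 sits in the six-membered ring and carries no substituent. One neighbour of N4 is a ring carbon bearing a hydrogen, and the ester group stands on the carbon beyond that. The other neighbour is a fusion carbon bonded to the five-membered ring's nitrogen, which bears the isopropyl group. In the allyl bromide, C9 is a methylene carbon between the vinyl group and Br5. The new bond N4-C9 forms and C9-Br5 breaks. In the products N4 has a formal positive charge and Br5 is a bromide anion. As drawn, the step is a displacement of halide from an alkyl halide by a pyridine-type ring nitrogen.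

How high is the saddle point? Does one number cover it? In which kind of energy, and counted from what? Convention for these notes: counting starts at the separate molecules, in gas-phase electronic energy, if nothing else is said. The origin of geometries and energies is OrbMol v2 (a neural network potential). The calculation puts the saddle point at a barrier of 26.8 kcal/mol in electronic energy above the separate molecules. The path was traced from one initial conformer.

Now the kind of energy. The Grimme treatment gives each vibration an entropy between that of a harmonic oscillator and that of a free rotor, closer to the rotor the softer the vibration, while zero-point energy and enthalpy stay harmonic. For the same saddle point, free energy gives a barrier of 40.9 kcal/mol in free energy (low modes after Grimme, at 298 K and 1 atm) above the separate molecules. In free energy, the barrier counted from the separate molecules is 14.1 kcal/mol higher than in electronic energy.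

Now the zero. Two molecules offer two candidates: the isolated molecules, and the minimum in which they sit as a pair. Back in electronic energy, the second count gives a barrier of 31.4 kcal/mol in electronic energy above the complex of the two partners. From the complex of both partners the electronic barrier is 4.6 kcal/mol higher than from the separate molecules. In free energy, this count comes to a barrier of 33.4 kcal/mol in free energy above the complex of the two partners. The potential was trained to match ωB97M-V/def2-TZVPD.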